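Notes to self, one step to work through: `Cc1ccc(/[CH:6]=[S+:5]/[O-:7])cc1.FC(F)(F)[C:9]#[CH:2]>>Cc1ccc([C@H:6]2[S:5][O:7][CH:2]=[C:9]2C(F)(F)F)cc1`.

The forecaster pictured the sulfine as a three-atom unit spanning C6, S5 and O7, with the alkyne as the two-atom partner. As drawn, from left to right, this step is a 1,3-dipolar cycloaddition of a sulfine (a thiocarbonyl oxide) to an alkyne. Partner A is `Cc1ccc(/[CH:6]=[S+:5]/[O-:7])cc1`, which bears S5, C6 and O7, and partner B is `[CH:2]#[C:9]C(F)(F)F`, which bears C2 and C9.

First, what the drawing gives for free. C6 carries one hydrogen and the methyl-bearing aryl ring, and it is double-bonded to S5. S5 has the formal positive charge and O7 the formal negative one. C9 bears the trifluoromethyl group, C2 bears the hydrogen, and a triple bond joins them. Two bonds form, C6-C9 and O7-C2, and a five-membered ring of C6, S5, O7, C2 and C9 closes. C6-S5 drops to a single bond, and the old triple bond is drawn as a double bond in the ring.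

Now the reasoning from structures alone. The forecaster reasoned that the oxygen end would be the nucleophilic terminus and that the trifluoromethyl group would make the alkyne electron-poor. The forecaster argued that a nucleophile would attack C2 because negative charge would then collect on C9 beside the trifluoromethyl group. The forecaster judged the contact between C6 and C9 to be the less favoured one electronically, so it expected O7-C2 to be the shorter contact at the transition state and C6-C9 the longer. For the height, the forecaster reasoned that a reactive sulfine and a well-matched alkyne would keep the barrier down, while the stiff linear alkyne would have to distort and would push it back up. Then the forecaster reasoned that turning pi bonds into two strong new bonds and a ring would release a great deal of energy, so it concluded that the transition state would sit early.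

On to the calculation, geometry to begin with. The optimised saddle point has O7-C2 measuring 2.01 Å at the transition state. The forecast of 2.10 Å for O7-C2 came out 0.09 Å too long, which counts as a hit. Turning to the carbon-carbon contact, the same structure has C6-C9 measuring 2.36 Å. The forecast of 2.40 Å for C6-C9 came out 0.04 Å too long, which counts as a hit. For scale, the finished ring has O7-C2 measuring 1.34 Å at the product end of the path and C6-C9 measuring 1.52 Å.

Next come the electronic measures. By bond order is meant the Wiberg bond order in the IAO basis, by charge the IAO charge, at B3LYP-D3(BJ)/def2-SVP. The two forming bonds show O7-C2 with a bond order of 0.36 at the transition state and C6-C9 with a bond order of 0.26. Within the partners, the saddle point has C6-S5 with a bond order of 1.33, C9-C2 with a bond order of 2.47 and S5-O7 with a bond order of 1.13. How far have the two forming bonds come? C6-C9 has covered 26% of the way to its product bond order, and O7-C2 has covered 30% of the way to its product bond order. On average the two forming bonds stand at 28% of their change in bond order. The blind forecast that the transition state would be early holds: the saddle point is early.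

Charge flow between the two molecules is worth a line for later. Partner A has given up 0.07 e of charge at the transition state, and partner B has taken up 0.07 e of charge at the transition state.

Now the energies. Unless something else is named, an energy here is an electronic energy at ωB97M-V/def2-TZVP on geometries from B3LYP-D3(BJ)/def2-SVP in the gas phase, and a barrier is counted from the separated molecules. Over the whole step the calculation has a reaction energy in electronic energy between the separate, relaxed molecules of the two sides at ωB97M-V/def2-TZVP//B3LYP-D3(BJ)/def2-SVP in the gas phase that comes to -59.1 kcal/mol.

The climb to the saddle point can be split into the cost of bending each partner and the interaction between them. The 8.5 kcal/mol of electronic energy to distort partner A, the 10.4 kcal/mol of electronic energy to distort partner B and the electronic interaction energy of -14.6 kcal/mol between them add up to the barrier of 4.3 kcal/mol in electronic energy above the separated molecules at B3LYP-D3(BJ)/def2-SVP in the gas phase. The electronic distortion energy of partner A at B3LYP-D3(BJ)/def2-SVP in the gas phase, 8.5 kcal/mol, is smaller than that of partner B, 10.4 kcal/mol.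

Two side checks on the medium, both worth keeping. Going from the gas phase to the SMD (solvation model based on density) continuum model of acetonitrile at B3LYP-D3(BJ)/def2-SVP, in electronic energy, raises the barrier, counted from the separated molecules, by 2.3 kcal/mol. Going from the gas phase to the SMD (solvation model based on density) continuum model of toluene at B3LYP-D3(BJ)/def2-SVP, in electronic energy, raises the barrier, counted from the separated molecules, by 1.4 kcal/mol.

Back to the height itself, across the methods tried on the same geometries. The barrier in electronic energy above the separated molecules in the gas phase, always with the saddle point and the minima on both sides as optimised at B3LYP-D3(BJ)/def2-SVP, comes to 4.3 kcal/mol at B3LYP-D3(BJ)/def2-SVP, 4.8 kcal/mol at B3LYP-D3(BJ)/6-31G(d), 11.3 kcal/mol at ωB97X-D/6-311+G(d,p), 8.6 kcal/mol at ωB97X-D/def2-SVP and 14.3 kcal/mol at ωB97M-V/def2-TZVP. The blind forecast of 19.0 kcal/mol for the barrier in electronic energy above the separated molecules at ωB97M-V/def2-TZVP//B3LYP-D3(BJ)/def2-SVP in the gas phase came out 4.7 kcal/mol too high.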